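`COC(=O)[N-:6][N+:5](C)=[CH2:7].N#CC[CH:8]=[CH2:9]>>COC(=O)[N:6]1[N:5](C)[CH2:7][C@@H:8](CC#N)[CH2:9]1`

`COC(=O)[N-:6][N+:5](C)=[CH2:7].C[CH:8]=[CH2:9]>>COC(=O)[N:6]1[N:5](C)[CH2:7][C@@H:8](C)[CH2:9]1`

One class holds both reactions shown: taken from left to right as drawn, either one is a 1,3-dipolar cycloaddition of an azomethine imine to an alkene.

The single change between the two reactions is the group on C8: the cyanomethyl member carries a cyanomethyl group there, and the methyl member carries a methyl group. The left-hand side of each reaction holds two molecules. One is the azomethine imine, common to both members, in which N5 bears a positive formal charge and a double bond to the methylene carbon C7, while the neighbouring N6 bears a negative formal charge and a methoxycarbonyl group. The other is an alkene with a double bond between C8 and the terminal carbon C9. The right-hand side of each reaction holds one molecule with a five-membered ring. The ring runs through N5, C7, C8, C9 and N6. The new bonds are C7-C8 and N6-C9, and no bond breaks. C7-N5 drops to a single bond, and C8-C9 drops to a single bond. Both formal charges are gone on the right-hand side. On the left-hand side, the changed group is attached to the alkene carbon C8. On the right-hand side, it is attached to the ring carbon C8. C8 is thus an atom whose bonds change, and the group sits directly on it on both sides. In the cyanomethyl member, a methylene carbon separates the cyano group from C8.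

Reaction energies are ranked with their signs, the more negative being the lower, and not ranked at 1.0 kcal/mol or less apart; the level B3LYP-D3(BJ)/def2-SVP and electronic energy are common to the four reaction energies; a reaction energy is, for both members, the difference between the separate, relaxed molecules of the two sides, left-hand side subtracted from right-hand side; in the solvent model no structure is relaxed again: reactants and products stand as optimised in the gas phase.

Taken in the gas phase, the reaction energy is -50.7 kcal/mol in the cyanomethyl member's case and -49.7 kcal/mol in the methyl member's; neither is named as the lower, since 1.0 kcal/mol is too close to call.

In a conductor-like polarizable continuum model of acetonitrile the cyanomethyl member shows a reaction energy of -47.1 kcal/mol, the methyl member one of -45.1 kcal/mol; the difference comes to 2.0 kcal/mol, and the lower value belongs to the cyanomethyl member.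

Subtracting the cyanomethyl member's reaction energy from the methyl member's gives the energy of a formal exchange: the methyl member's reaction forwards, the cyanomethyl member's backwards.

The step from the gas phase to the conductor-like model of acetonitrile changes the reaction energy of the cyanomethyl member by +3.6 kcal/mol and that of the methyl member by +4.6 kcal/mol; with its sign, the difference is +1.0 kcal/mol before and +2.0 kcal/mol after the change, 1.0 kcal/mol apart.

Within the class (288 counted pairs from 303 reactions), the median shift of a reaction energy is 5.5 kcal/mol in size, the median change of a difference 0.8 kcal/mol; eight in ten differences change by 1.6 kcal/mol or less; of 200 pairs with a lower member in the gas phase, that member is still the lower in the conductor-like model of acetonitrile in 165, the other one in 3, and the call is too close in 32; the pairs counted for the class include this pair.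

If a pair is a new one of this class, the difference in the gas phase serves as the estimate in the conductor-like model of acetonitrile, to within 1.6 kcal/mol eight times out of ten; in 165 of the 200 ranked pairs the lower member stays the same; one reaction energy alone shifts by 5.5 kcal/mol in the median, at least double the 0.8 kcal/mol of a difference; the accuracy of the continuum model is not what these counts test.

Held against that rule, this pair's difference changes by 1.0 kcal/mol, within the rule's 1.6 kcal/mol; no ranking can be given in the gas phase; in the conductor-like model of acetonitrile the cyanomethyl member is the lower.

How often such an estimate holds was counted on some computed cases of the class; for further cases it may hold less often.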